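`CC[C@H:1]1[O:7][C:4](=O)[C:6]1(C)C`

An ethyl group and one hydrogen sit on C1, two methyl groups sit on C6, and C4 carries a carbonyl oxygen, as the reaction shows: `CC[C@H:1]1[O:7][C:4](=O)[C:6]1(C)C>>CC[CH:1]=[O:7].C[C:6](C)=[C:4]=O`. As drawn, from left to right, this step is a [2+2] cycloreversion of a beta-lactone to a ketene and a carbonyl compound.

The reactant `CC[C@H:1]1[O:7][C:4](=O)[C:6]1(C)C` has a ring of four atoms, running C1, O7, C4, C6 and back to C1. O7 is the ring oxygen, joined to C1 on one side and to the carbonyl carbon C4 on the other. C4 is therefore the carbon of a cyclic ester group: it bears O7, its own carbonyl oxygen outside the ring, and C6. C6 is a quaternary carbon with no hydrogen on it: its four neighbours are the two methyl groups, C1 and C4. C1 is the one stereocentre drawn, with four different neighbours: the ethyl group, the hydrogen, O7 and C6. The ethyl group is a saturated chain, and the molecule has no other functional group beyond the ring ester.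

Two ring bonds break, C6-C1 and O7-C4, and these two share no atom. The ring therefore opens into two separate molecules. Each of the remaining two ring bonds stays in place: C6-C4 rises to a double bond, and C1-O7 rises to a double bond. One product is the aldehyde `CC[CH:1]=[O:7]`, where C1 is now a carbonyl carbon and no longer a stereocentre. The other is the ketene `C[C:6](C)=[C:4]=O`, where C4 now bears two double bonds, one to C6 and one to its carbonyl oxygen.

Barriers from the reactant at its lowest located minimum, in electronic energy, in the gas phase, on geometries optimised at B3LYP-D3(BJ)/def2-SVP. This step's barrier is 56.0 kcal/mol at B3LYP-D3(BJ)/def2-SVP and 61.3 kcal/mol at ωB97M-V/def2-TZVP: it moves by +5.3 kcal/mol. Of its class 161 steps are computed alike: for them that move has a median of +5.4 kcal/mol, and eight of ten lie between +3.5 kcal/mol and +7.9 kcal/mol: this step lies inside that span. For a next step of this class computed alike: add the class's median to the barrier at B3LYP-D3(BJ)/def2-SVP and allow for 2.5 kcal/mol: so near the sum came to the barrier at ωB97M-V/def2-TZVP in eight of ten or more of these steps. This step's own sum, 61.4 kcal/mol, misses its barrier at ωB97M-V/def2-TZVP by 0.1 kcal/mol: within the allowance.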